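Notes on one ring closure. The forecaster could see the structures, the bonds that change, the level and the medium; it could see no number of the calculation. As drawn: `n1(CC(C[C@@H]2[C@H](CC[N:4]2CCC[CH2:2][Br:5])OCc2ccccc2)=O)c(c2c(cccn2)nc1)=O>>C1C[N+:4]2(CC[C@H](OCc3ccccc3)[C@H]2CC(Cn2c(=O)c3c(nc2)cccn3)=O)[CH2:2]C1.[Br-:5]`. The step is a displacement of bromide by an amine of the same chain, which closes a ring. The reactant is neutral, and N4 carries a chain of four carbons. C2 is the terminal carbon of that chain and bears Br5. N4-C2 forms and C2-Br5 breaks. In the product N4 bears a positive formal charge, and bromide stands apart with a negative one.

The forecaster reasoned that charge separation from a neutral molecule was the main feature. It reasoned that in the gas phase only electrostatic attraction and nearby polar groups could pay for the developing ion pair. The forecaster judged a primary carbon at C2 and bromide as a leaving group to be points in favour of the step. It thought the closure of a five-membered ring would carry only a slight penalty, but that the tether would prevent a perfectly linear attack. It assumed that the large polarisable molecule would help stabilise the separating charges through its carbonyl groups and aromatic rings. From these points the forecaster guessed a figure for the barrier. The forecaster pictured a late transition state with ion-pair character and much of the bromide departure done. It expected C2-Br5 to be stretched strongly from its normal value. It expected N4-C2 to be fairly short there and clearly longer than the final bond. It guessed a figure for each length.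

A neural network potential named OrbMol v2 produced both energies and geometries. Counting starts at the minimum on the reactant side, with gas-phase electronic energy. The height of the step comes out as a barrier of 22.8 kcal/mol; the blind guess of 24.0 kcal/mol for the barrier ended up 1.2 kcal/mol too high. For the step as a whole, the calculation yields a reaction energy that comes to -7.4 kcal/mol from one end of the path to the other, the products staying together as an ion pair. One starting conformer stands behind the barrier.

Now the geometry. The bond orders are of Wiberg's kind, from GFN2-xTB. The two changing bonds carry a bond order of 0.57 for C2-Br5 at the saddle and a bond order of 0.30 for N4-C2. These bond orders put the saddle earlier than the forecaster pictured. On lengths, the breaking bond shows C2-Br5 at 1.95 Å at the path's start. Next comes a C2-Br5 distance of 2.48 Å at the saddle; the forecast of 2.60 Å for C2-Br5 came out 0.12 Å too long. For the forming bond, the optimised structures have N4-C2 of length 1.51 Å in the path's last minimum. Its partner figure is an N4-C2 distance of 2.10 Å at the saddle point; the guess of 2.05 Å for N4-C2 ended up 0.05 Å too short. The potential imitates ωB97M-V in def2-TZVPD.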